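`Br[C:6]([CH:4]=[CH2:7])=[CH2:9].O=C1C=C(Cl)C(=O)[CH:5]=[CH:2]1`

Six carbon atoms, C7, C4, C6, C9, C5 and C2, make up the ring in which every bond of this step changes, and at the saddle point the reacting atoms form exactly that ring, in the exo arrangement. The diene `Br[C:6]([CH:4]=[CH2:7])=[CH2:9]` supplies C7, C4, C6 and C9, with the bromine on C6. The quinone `O=C1C=C(Cl)C(=O)[CH:5]=[CH:2]1` supplies C5 and C2, the ring alkene that bears only hydrogen; its other alkene, which carries the chlorine, is drawn unchanged on both sides.

The drawn structures fix the bookkeeping. C7-C2 forms and C9-C5 forms, so a new carbocycle is fused to the quinone ring. C7-C4 drops to a single bond, C6-C9 drops to a single bond, and C2-C5 drops to a single bond. C4-C6 rises to a double bond, which keeps the bromine on an alkene carbon in the product `O=C1C=C(Cl)C(=O)[C@@H:5]2[CH2:9][C:6](Br)=[CH:4][CH2:7][C@H:2]12`.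

What the structures leave open is the height of the saddle point, and a further matter that any quoted barrier carries with it. How high is the barrier at the level that located the saddle point? What do the other levels give when applied to those same structures, and by how much does each differ from the geometry's own level? A convention is needed before any energy is quoted: barriers are counted from the separated molecules; unless something else is named they are given in electronic energy, in the gas phase, at B3LYP-D3(BJ)/def2-SVP. The saddle point and the minima on both sides were optimised at that level alone, and every other value below is a single point on those structures.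

For the barriers themselves, keeping the structures of the saddle point and of the minima on both sides as B3LYP-D3(BJ)/def2-SVP gave them, the barrier in electronic energy above the separated molecules in the gas phase is 9.2 kcal/mol at B3LYP-D3(BJ)/def2-SVP, 8.5 kcal/mol at B3LYP-D3(BJ)/6-31G(d), 12.1 kcal/mol at M06-2X/6-31G(d) and 7.4 kcal/mol at PBE0-D3(BJ)/def2-SVP.

The reaction energies belong in a paragraph of their own. The geometry's own level yields a reaction energy of -44.7 kcal/mol in electronic energy between the separate, relaxed molecules of the two sides at B3LYP-D3(BJ)/def2-SVP in the gas phase. With the other basis set the result is a reaction energy of -44.1 kcal/mol in electronic energy between the separate, relaxed molecules of the two sides at B3LYP-D3(BJ)/6-31G(d)//B3LYP-D3(BJ)/def2-SVP in the gas phase. The next level in the series returns a reaction energy of -49.9 kcal/mol in electronic energy between the separate, relaxed molecules of the two sides at M06-2X/6-31G(d)//B3LYP-D3(BJ)/def2-SVP in the gas phase. The remaining level has a reaction energy of -55.6 kcal/mol in electronic energy between the separate, relaxed molecules of the two sides at PBE0-D3(BJ)/def2-SVP//B3LYP-D3(BJ)/def2-SVP in the gas phase.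

The shifts of the barrier come next, in the same order of levels, and they speak for these levels and this one saddle point only. To begin with the change of basis set, set against B3LYP-D3(BJ)/def2-SVP, B3LYP-D3(BJ)/6-31G(d)//B3LYP-D3(BJ)/def2-SVP moves the barrier, counted from the separated molecules, by 0.8 kcal/mol, which counts as about the same, both in electronic energy in the gas phase. Set against B3LYP-D3(BJ)/def2-SVP, M06-2X/6-31G(d)//B3LYP-D3(BJ)/def2-SVP raises the barrier, counted from the separated molecules, by 2.9 kcal/mol, both in electronic energy in the gas phase. Set against B3LYP-D3(BJ)/def2-SVP, PBE0-D3(BJ)/def2-SVP//B3LYP-D3(BJ)/def2-SVP lowers the barrier, counted from the separated molecules, by 1.9 kcal/mol, both in electronic energy in the gas phase.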